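Let us begin with what the forecaster could see: the structures, the bonds that change, the level, the medium and the question put to it. It could see no number from the calculation, and that is the position we want to stand in for a moment.

We write the step on the board as drawn: `C[B:5](C)[O:4][CH:1]=[CH2:7].CCC[CH:8]=[O:9]>>CCC[C@@H:8]([CH2:7][CH:1]=[O:4])[O:9][B:5](C)C`.

As drawn, from left to right, this step is an aldol addition of a boron enolate to an aldehyde over a ring of six in which boron passes from the enolate's oxygen to the aldehyde's.

Partner A is `[CH2:7]=[CH:1][O:4][B:5](C)C`, which bears C1, O4, B5 and C7, and partner B is `CCC[CH:8]=[O:9]`, which bears C8 and O9.

We read the structures before anything else. In partner A, C7 is the terminal carbon of the double bond to C1, C1 carries O4, and O4 carries B5 with its two methyl groups. In partner B, C8 carries a propyl chain and the double bond to O9. If we walk round O4, B5, O9, C8, C7 and C1, we trace a ring of six atoms. Two bonds form, C7-C8 and B5-O9, and O4-B5 breaks. C7-C1 drops to a single bond, O9-C8 drops to a single bond, and C1-O4 rises to a double bond.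

Now we follow the forecaster's reasoning. From these structures one would expect boron to act as a strong Lewis acid and the enolate oxygen to be a good donor. The forecaster reasoned that the aldehyde oxygen would already lie loosely near boron in the complex. It pictured boron as nearly tetracoordinate at the transition state, with B5-O9 already short. It expected C7-C8 to be still long since the overall step should be strongly exothermic, which would put the transition state on the reactant side. The forecaster reasoned that an aldehyde activated by boron and an unhindered enolate should both ease the climb from the complex. It concluded that a long C7-C8 and a barely disturbed O4-B5 would mark the transition state as early.

Now we turn to the calculation. It locates a saddle point with a single imaginary frequency of 206i cm-1. There the reacting atoms form a ring of six atoms in a chair. Which bond carries the motion over that saddle? Of the stretching of the three forming and breaking bonds in the imaginary mode, C7-C8 makes up 95%.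

We take the lengths one at a time, beginning with the carbon-carbon contact. The optimised structure has a C7-C8 distance of 2.27 Å at the transition state. The forecast of 2.25 Å for C7-C8 is 0.02 Å shorter than the calculated value and counts as a hit. For comparison we write next to it a C7-C8 distance of 1.53 Å at the product end of the path.

Over at boron, the computed structure shows a B5-O9 distance of 1.58 Å at the transition state. As for that contact, the forecast of 1.65 Å for B5-O9 is 0.07 Å longer than the calculated value and counts as a hit. Its partner on the board is a B5-O9 distance of 1.36 Å at the product end of the path. The bond that boron leaves has an O4-B5 distance of 1.38 Å at the reactant end of the path and an O4-B5 distance of 1.53 Å at the transition state. B5-O9 at the transition state, 1.58 Å, is longer than O4-B5, 1.53 Å.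

How far has each bond come? Here by bond order is meant the Wiberg bond order in the IAO basis, by charge the IAO charge, at B3LYP-D3(BJ)/def2-SVP. C7-C8 has covered 31% of the way to its product bond order at the transition state, and O4-B5 has covered 33% of the way to its product bond order. In both length and bond order, O4-B5 is more disturbed than the forecaster expected. At the transition state, O4-B5 and C7-C8 are about equally far along. B5-O9 has covered 54% of the way to its product bond order at the transition state, and B5-O9 is further along than O4-B5 at the transition state. The three forming and breaking bonds have made 39% of their change in bond order on average at the transition state. On the look of this saddle point, the blind forecast that the transition state would be early holds: this is an early transition state.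

What about the charge? Partner A has taken up 0.13 e of charge at the transition state, and partner B has given up 0.13 e of charge at the transition state. At boron itself we write down 0.43 e on B5 at the reactant end of the path and then 0.34 e on B5 at the transition state. Among the frontier orbitals, the gap from the HOMO of partner A to the LUMO of partner B at B3LYP-D3(BJ)/def2-SVP, 6.1 eV, is smaller than the gap from the HOMO of partner B to the LUMO of partner A at B3LYP-D3(BJ)/def2-SVP, 7.0 eV.

Now the energies, and we fix the convention on the board. Here energies are given in electronic energy at ωB97M-V/def2-TZVP//B3LYP-D3(BJ)/def2-SVP in the gas phase, unless something else is named, and a barrier is counted from the complex of the two partners. We start with the price of getting each molecule into shape. The calculation charges 38.4 kcal/mol of electronic energy to distort partner A into its transition-state shape at B3LYP-D3(BJ)/def2-SVP in the gas phase. The other bill on the board is 9.2 kcal/mol of electronic energy to distort partner B into its transition-state shape at B3LYP-D3(BJ)/def2-SVP in the gas phase. Facing those two bills we write an electronic interaction energy of -48.6 kcal/mol between the two distorted partners at the transition state at B3LYP-D3(BJ)/def2-SVP in the gas phase.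

For the step as a whole, we note a reaction energy in electronic energy between the minima at the two ends of the path at ωB97M-V/def2-TZVP//B3LYP-D3(BJ)/def2-SVP in the gas phase that comes to -20.6 kcal/mol.

That leaves the climb itself, the question we have been walking toward. The computed path has a barrier of 8.0 kcal/mol in electronic energy above the complex of the two partners at ωB97M-V/def2-TZVP//B3LYP-D3(BJ)/def2-SVP in the gas phase. The blind forecast of 10.0 kcal/mol for the barrier in electronic energy above the complex of the two partners at ωB97M-V/def2-TZVP//B3LYP-D3(BJ)/def2-SVP in the gas phase lies 2.0 kcal/mol over the calculated value and counts as a hit.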